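How high is the barrier of this step, and how far does that number differ from one level of theory to another?

Start with the bonds, reading the step as drawn: `CC(C)(C)/[CH:1]=[CH:5]/[CH:6]=[CH2:8].N#C[C:7]#[C:4]C#N>>CC(C)(C)[C@@H:1]1[CH:5]=[CH:6][CH2:8][C:7](C#N)=[C:4]1C#N`. Two bonds have to be made, C8-C7 and C1-C4, and no bond has to break outright. Around them the drawing rearranges. C8-C6 drops to a single bond, C5-C1 drops to a single bond, and C6-C5 rises to a double bond. C7-C4, drawn triple on the left, stands as a double bond on the right. Read the product round and you pass through C1, C5, C6, C8, C7 and C4, so a ring of six closes, with the tert-butyl group on C1 and a cyano group on each of C7 and C4.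

As drawn, from left to right, this step is a Diels-Alder reaction with an alkyne as the dienophile.

At the saddle point the reacting atoms form a ring of six atoms. That saddle point and the minima on both sides were optimised at B3LYP-D3(BJ)/def2-SVP. Single points at B3LYP/def2-SVP and at PBE0-D3(BJ)/def2-SVP were then placed on those optimised structures. Two questions are open. How high is the barrier at the level of the optimisation, and what do the two single points give?

To begin with the energies: what follows is electronic energy at B3LYP-D3(BJ)/def2-SVP in the gas phase, with each barrier counted from the separated molecules, wherever nothing else is named. The calculation finds a barrier of 11.2 kcal/mol at B3LYP-D3(BJ)/def2-SVP in the gas phase, in electronic energy, above the separated molecules. The first single point brings a barrier of 21.9 kcal/mol at B3LYP/def2-SVP//B3LYP-D3(BJ)/def2-SVP in the gas phase, in electronic energy, above the separated molecules. The second brings a barrier of 9.6 kcal/mol at PBE0-D3(BJ)/def2-SVP//B3LYP-D3(BJ)/def2-SVP in the gas phase, in electronic energy, above the separated molecules.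

Now the far end of the path: how much energy separates the product from the two reactants? The optimisation's own energies come to a -65.1 kcal/mol reaction energy at B3LYP-D3(BJ)/def2-SVP in the gas phase, in electronic energy, between the separate, relaxed molecules of the two sides. Next stands a -52.7 kcal/mol reaction energy at B3LYP/def2-SVP//B3LYP-D3(BJ)/def2-SVP in the gas phase, in electronic energy, between the separate, relaxed molecules of the two sides. The second single point yields a -75.9 kcal/mol reaction energy at PBE0-D3(BJ)/def2-SVP//B3LYP-D3(BJ)/def2-SVP in the gas phase, in electronic energy, between the separate, relaxed molecules of the two sides.

What remains is the size of each shift in the barrier, taken in the same order. The dispersion term comes up for the first pair of levels.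

At B3LYP-D3(BJ)/def2-SVP, in electronic energy, the D3(BJ) dispersion term lowers the barrier, counted from the separated molecules, by 10.7 kcal/mol. Then comes the second single point, set against the level of the optimisation: with B3LYP-D3(BJ)/def2-SVP as the reference, PBE0-D3(BJ)/def2-SVP//B3LYP-D3(BJ)/def2-SVP gives a barrier, counted from the separated molecules, that is 1.6 kcal/mol lower, in electronic energy in the gas phase.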